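Which bonds change in the step `CCC/[CH:1]=[CH:5]\[CH2:9][B:7](C)C>>CCC[C@H:1]([CH:5]=[CH2:9])[B:7](C)C`, and how high is its barrier?

The reactant `CCC/[CH:1]=[CH:5]\[CH2:9][B:7](C)C` has a propyl group and one hydrogen on C1, one hydrogen on C5 and two hydrogens on C9. The boron atom B7 sits on C9 and also carries two methyl groups, which gives it three bonds to carbon and no formal charge. The atoms C1, C5 and C9 form the allyl unit of the molecule: C1 and C5 share the double bond, and C5 and C9 share a single bond. The double bond is drawn cis, with the propyl group and C9 on the same side of it. The molecule is an open chain, built of carbon, hydrogen and boron alone.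

The step drawn here, read from left to right, is a 1,3-borotropic shift of an allylboron compound.

The boron atom starts on one end of the allyl unit and finishes on the other. B7-C9 breaks and B7-C1 forms. In the same step, C9-C5 rises to a double bond and C5-C1 drops to a single bond. The two methyl groups remain on B7, and the propyl group remains on C1.

The product `[CH2:9]=[CH:5][C@@H:1](CCC)[B:7](C)C` has a new B7-C1 bond and a new terminal double bond between C5 and C9, which ends in a methylene group at C9. C1 now bears the boron atom, the propyl group, one hydrogen and the vinyl group, and it is drawn as a stereocentre of one defined configuration.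

Counted from the reactant at its lowest located minimum: electronic energies, gas phase, geometries from B3LYP-D3(BJ)/def2-SVP throughout. From B3LYP-D3(BJ)/def2-SVP to B3LYP-D3(BJ)/def2-TZVP this step's barrier goes from 17.1 kcal/mol to 19.1 kcal/mol: by +2.0 kcal/mol. Eight of ten of the 131 steps of its class computed alike show a move between +1.6 kcal/mol and +3.0 kcal/mol, with a median of +2.1 kcal/mol: this step lies inside that span. The barrier at B3LYP-D3(BJ)/def2-SVP with the class's median added came within 0.9 kcal/mol of the barrier at B3LYP-D3(BJ)/def2-TZVP in eight of ten or more of these steps: allow for as much on a next step of the class. This step's own sum, 19.2 kcal/mol, misses its barrier at B3LYP-D3(BJ)/def2-TZVP by 0.1 kcal/mol: within the allowance; without the median added the miss is 2.0 kcal/mol; this step is one of the 131 steps counted.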